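Start with what sits on the reacting atoms. The diene `Cl[C:8]1=[CH:9][CH:6]=[CH:1]C1` is a five-membered ring whose diene ends are C8 and C1, and C8 carries a chlorine. The partner `O=C1[CH:3]=[CH:7]C(=O)C(Cl)=C1` is a six-membered ring with two carbonyl groups. Its reacting alkene, C3 and C7, carries only hydrogens, and each of these two carbons stands next to a carbonyl carbon. The other alkene of that ring bears the chlorine and takes no part. C8-C3 forms and C1-C7 forms. C9-C6 rises to a double bond, while C8-C9, C6-C1 and C3-C7 drop to single bonds. The six reacting atoms form a ring at the transition state, and its shape is exo. The product is `O=C1C(Cl)=CC(=O)[C@H]2[C@@H]1[C@@H]1C=C[C@@]2(Cl)C1`.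

The forecaster reasoned that the two neighbouring carbonyl groups should make the alkene a willing acceptor, and that the chlorine on the same ring should help further. It reasoned that a diene tied into a ring would need little reshaping. The chlorine on C8 was expected to weaken the diene as a donor and push the barrier up somewhat. For the reaction energy, the forecaster argued that trading two pi bonds for two sigma bonds should release plenty of energy.

Before any energy, the convention: unless something else is named, an energy here is an electronic energy at ωB97M-V/def2-TZVP on geometries from B3LYP-D3(BJ)/def2-SVP in the gas phase, and a barrier is counted from the separated molecules. For the climb to the saddle point the calculation finds a barrier in electronic energy above the separated molecules at ωB97M-V/def2-TZVP//B3LYP-D3(BJ)/def2-SVP in the gas phase that comes to 12.5 kcal/mol. The blind forecast of 13.0 kcal/mol for the barrier in electronic energy above the separated molecules at ωB97M-V/def2-TZVP//B3LYP-D3(BJ)/def2-SVP in the gas phase lies 0.5 kcal/mol over the calculated value and counts as a hit. On the product side there is a reaction energy of -26.6 kcal/mol in electronic energy between the separate, relaxed molecules of the two sides at ωB97M-V/def2-TZVP//B3LYP-D3(BJ)/def2-SVP in the gas phase. As to that value, the blind forecast of -28.0 kcal/mol for the reaction energy in electronic energy between the separate, relaxed molecules of the two sides at ωB97M-V/def2-TZVP//B3LYP-D3(BJ)/def2-SVP in the gas phase lies 1.4 kcal/mol under the calculated value and counts as a hit.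

The same saddle point can be quoted with other numbers. With the saddle point and the minima on both sides kept as optimised at B3LYP-D3(BJ)/def2-SVP, the barrier in electronic energy above the separated molecules in the gas phase comes to 6.0 kcal/mol at B3LYP-D3(BJ)/def2-SVP, 18.8 kcal/mol at B3LYP/6-31G(d), 6.9 kcal/mol at PBE0-D3(BJ)/def2-TZVP and 12.5 kcal/mol at ωB97M-V/def2-TZVP. Taking these one at a time, set against B3LYP-D3(BJ)/def2-SVP, B3LYP/6-31G(d)//B3LYP-D3(BJ)/def2-SVP raises the barrier, counted from the separated molecules, by 12.7 kcal/mol, both in electronic energy in the gas phase. For the remaining one, set against B3LYP-D3(BJ)/def2-SVP, PBE0-D3(BJ)/def2-TZVP//B3LYP-D3(BJ)/def2-SVP moves the barrier, counted from the separated molecules, by 0.9 kcal/mol, which counts as about the same, both in electronic energy in the gas phase.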